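`FC(F)(F)[C:7]1=[C:6](C(F)(F)F)[C@@H:3]2O[C@H:4]1[CH:1]=[CH:2]2>>FC(F)(F)[C:7]#[C:6]C(F)(F)F.o1[cH:3][cH:2][cH:1][cH:4]1`

`FC(F)(F)[C:7]1=[C:6](C(F)(F)F)[C@@:3]2(c3ccc(Br)cc3)O[C@@H:4]1[CH:1]=[CH:2]2>>FC(F)(F)[C:7]#[C:6]C(F)(F)F.Brc1ccc(-[c:3]2o[cH:4][cH:1][cH:2]2)cc1`

The two reactions shown share their class: either one, taken from left to right as drawn, is a retro-Diels-Alder loss of an alkyne from a 7-oxanorbornadiene to a furan.

One substituent separates the two structures: the hydrogen member carries a hydrogen atom on C3, and the 4-bromophenyl member carries a 4-bromophenyl group on that atom. On the left-hand side of each reaction stands one bicyclic molecule, in which an oxygen atom bridges C3 and C4 of the six-membered carbon ring C1, C2, C3, C6, C7, C4. On the right-hand side stand two separate molecules: the alkyne, identical in both reactions, with a trifluoromethyl group on each of C6 and C7, and a furan, the five-membered ring of the oxygen atom with C3, C2, C1 and C4. In both reactions C3-C6 breaks and C4-C7 breaks, and these are the two bonds lost. C7-C6 rises to a triple bond. C3-C2 and C1-C4 each rise to a double bond, and C2-C1 drops to a single bond. The changed group therefore sits on an atom whose bond breaks. On the left-hand side its carbon C3 is the bridgehead joined to C6, the oxygen atom and C2. On the right-hand side the group is on C3 of the furan, next to the ring oxygen atom, and the alkyne carries no part of it.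

Both reaction energies are defined alike: the difference between the separate, relaxed molecules of the two sides, with the left-hand side subtracted; lower means more negative or less positive, and a lower member is named only where the two differ by more than 1.0 kcal/mol; only the medium changes; the reaction energies stay electronic and at B3LYP-D3(BJ)/def2-SVP; the same structures, those optimised in the gas phase, are used in both media.

In the gas phase the hydrogen member shows a reaction energy of 23.4 kcal/mol, the 4-bromophenyl member one of 19.9 kcal/mol: the 4-bromophenyl member is lower in reaction energy by 3.5 kcal/mol.

The hydrogen member has a reaction energy of 24.7 kcal/mol in a conductor-like polarizable continuum model of acetonitrile, the 4-bromophenyl member one of 20.7 kcal/mol, so that the 4-bromophenyl member lies 4.0 kcal/mol lower.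

The 4-bromophenyl member's reaction energy less the hydrogen member's equals the energy of an exchange on paper, in which the 4-bromophenyl member's reaction runs forwards and the hydrogen member's backwards.

On going from the gas phase to the conductor-like model of acetonitrile the reaction energy of the hydrogen member shifts by +1.3 kcal/mol, the one of the 4-bromophenyl member by +0.8 kcal/mol; that takes the difference from -3.5 kcal/mol to -4.0 kcal/mol: a change of 0.5 kcal/mol.

In this class, where 202 pairs of 157 reactions are counted, this change of medium shifts a reaction energy by 1.0 kcal/mol and the difference within a pair by 0.4 kcal/mol, median sizes; in eight pairs out of ten the difference changes by at most 0.8 kcal/mol; a lower member is named in the gas phase in 108 pairs; in the conductor-like model of acetonitrile that member stays lower in 99, gives way in none, and the call is too close in 9; this pair is one of the pairs counted for the class.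

In the case of one more pair from this class, carry the difference in the gas phase over unchanged; eight times out of ten the difference in the conductor-like model of acetonitrile lies within 0.8 kcal/mol of that; in 99 of the 108 ranked pairs the lower member stays the same; for a single reaction energy the median shift is 1.0 kcal/mol: at least twice a difference's 0.4 kcal/mol; agreement between the two settings is counted; the accuracy of the continuum model is a separate matter.

This pair's own difference changes by 0.5 kcal/mol between the two settings, within the rule's 0.8 kcal/mol; and the 4-bromophenyl member keeps the lower reaction energy from the gas phase to the conductor-like model of acetonitrile.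

How often such an estimate holds was counted on some computed cases of the class; for further cases it may hold less often.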